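Dimethylcarbamoyl member: `CN(C)C(=O)[C@H:6]1[CH2:2][C:5](=O)[O:8]1>>CN(C)C(=O)[CH:6]=[CH2:2].O=[C:5]=[O:8]`
Propyl member: `CCC[C@H:6]1[CH2:2][C:5](=O)[O:8]1>>CCC[CH:6]=[CH2:2].O=[C:5]=[O:8]`

Each of the two reactions drawn here, read from left to right, is a loss of carbon dioxide from a beta-lactone ([2+2] cycloreversion to an alkene).

One change separates the two structures: the group on C6, a dimethylcarbamoyl group in the dimethylcarbamoyl member and a propyl group in the propyl member. Now the shared core. Each reactant is a four-membered ring made of C6, C2, C5 and O8. C6 is a stereocentre carrying the varied group and one hydrogen, C2 is a methylene carbon, C5 is the carbonyl carbon with its oxygen outside the ring, and O8 is the ring oxygen linking C5 to C6. In both reactions, C2-C5 and C6-O8 break, and the ring comes apart into two molecules. C2-C6 rises to a double bond, and so does O8-C5. Note the position: the varied group stands directly on C6, an atom that loses a bond. In the dimethylcarbamoyl member, C6 is bonded to an amide carbonyl carbon whose nitrogen bears two methyl groups. In the propyl member, C6 is bonded to the end of an unbranched three-carbon chain. Products: carbon dioxide in both cases, holding C5 and O8, plus an alkene with a methylene end at C2 and the varied group still on C6.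

A barrier means, for both members, the height above the reactant at its lowest located minimum; each structure is the one optimised at B3LYP-D3(BJ)/def2-SVP, whatever the level of its energy; all barriers here are electronic energies in the gas phase; which barrier is the lower is said only for gaps over 1.0 kcal/mol.

At B3LYP-D3(BJ)/def2-SVP one finds a barrier of 38.4 kcal/mol for the dimethylcarbamoyl member and of 36.0 kcal/mol for the propyl member: the propyl member has the lower barrier, by 2.4 kcal/mol.

The dimethylcarbamoyl member's barrier stands at 35.8 kcal/mol and the propyl member's at 33.0 kcal/mol at B3LYP-D3(BJ)/def2-TZVP: the propyl member has the lower barrier, by 2.8 kcal/mol.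

Set against B3LYP-D3(BJ)/def2-SVP, B3LYP-D3(BJ)/def2-TZVP moves the dimethylcarbamoyl member's barrier by -2.6 kcal/mol and the propyl member's by -3.0 kcal/mol; the propyl member's barrier less the dimethylcarbamoyl member's makes a gap of -2.4 kcal/mol before the change and of -2.8 kcal/mol after, a move of 0.4 kcal/mol.

Among 196 counted pairs that 106 reactions of the class form, 3.4 kcal/mol is the median size of a barrier's move and 0.5 kcal/mol that of a gap's; eight of ten gaps move by 1.0 kcal/mol or less; the order that is called at B3LYP-D3(BJ)/def2-SVP, in 151 pairs, stands at B3LYP-D3(BJ)/def2-TZVP in 140, is turned round in none and is too close to call in 11; this pair is among those counted.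

If a further pair of this class is in question, the estimate of the gap at B3LYP-D3(BJ)/def2-TZVP is the gap at B3LYP-D3(BJ)/def2-SVP, to within 1.0 kcal/mol in eight cases of ten; a single barrier is another matter: its median move, 3.4 kcal/mol, is at least twice the gap's, 0.5 kcal/mol; what is counted is what the change of level does to a pair's gap, not the error of either level.

Here the gap moves by 0.4 kcal/mol, which is within the allowance of 1.0 kcal/mol; the propyl member has the lower barrier at B3LYP-D3(BJ)/def2-SVP and at B3LYP-D3(BJ)/def2-TZVP alike: the order holds.

How often such an estimate holds was counted on some computed cases of the class; for further cases it may hold less often.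

On the same geometries the more reliable ωB97M-V/def2-TZVP gives barriers of 44.5 kcal/mol for the dimethylcarbamoyl member and 40.5 kcal/mol for the propyl member.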